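Which bonds have to be made and broken in `CS[C:9](=[S:3])[O:5][CH2:1][CH2:2]C1CC1>>CS[C:9]([SH:3])=[O:5].C1CC1[CH:2]=[CH2:1]`? H2-S3 forms, H2-C2 breaks and C1-O5 breaks: one new bond and two lost ones. Three other bonds change their order as drawn: C2-C1 rises to a double bond, O5-C9 rises to a double bond, and C9-S3 drops to a single bond.

The step drawn here, read from left to right, is a Chugaev elimination.

What is the molecule on the left? It is one neutral molecule, `CS[C:9](=[S:3])[O:5][CH2:1][CH2:2]C1CC1`, built around the thiocarbonyl carbon C9. This carbon has three neighbours: S3 through a double bond, O5 through a single bond, and the sulfur of a methylthio group. O5 links C9 to a chain of two carbons, C1 and C2. C1 is a methylene group bonded to O5 and C2. C2 is also a methylene group, and it holds H2, a second hydrogen and a cyclopropyl group.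

What stands on the right? There are two molecules. In `CS[C:9](=[O:5])[SH:3]`, C9 is a carbonyl carbon, doubly bonded to O5 and singly bonded to S3, and S3 holds the former H2. The methylthio group remains on C9. In the alkene `[CH2:1]=[CH:2]C1CC1`, C1 is the terminal methylene carbon, and C2 bears one hydrogen and the cyclopropyl group.

Which groups sit on the reacting atoms? The methylthio group sits on C9 and the cyclopropyl group on C2, while C1 carries only its two hydrogens beside its bonds to O5 and C2. The three-membered ring is drawn intact on both sides, and none of its bonds is among those that change. The same is true of the bonds of the methylthio group.

How does H2 reach S3? The two atoms belong to one molecule, and three atoms, C9, O5 and C1, stand between S3 and C2 along the chain. At the saddle point the reacting atoms H2, S3, C9, O5, C1 and C2 form a ring of six atoms. The six bonds that change are the six sides of that ring.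

At B3LYP-D3(BJ)/def2-SVP in the gas phase: electronic energies, counted from the minimum at the reactant end of the path; a bond's progress is the share made of its change in Wiberg bond order between the path's two ends. The step has a barrier of 39.7 kcal/mol and a reaction energy of +5.3 kcal/mol. The saddle point in numbers: H2-S3 1.81 Å (bond order 0.32), H2-C2 1.24 Å (bond order 0.57) and C1-O5 2.04 Å (bond order 0.34). There the three forming and breaking bonds have come 45% of their way on the mean; in its class, 110 steps computed alike, the median is 46% and eight of ten lie between 41% and 50%: this step lies inside that span. These steps split at their median reaction energy, +5.0 kcal/mol: the less uphill half has its saddle points at a median of 44%, the other half at 47%: in this class the bonds have come less far at the saddle points of the less uphill steps; this step is of the more uphill half. Three classes, computed alike and ordered by their median reaction energies, each with that median and, behind it, the median of how far the bonds have come at its saddle points: an oxidation of a sulfide or thiophene at sulfur by a peracid, 78 steps: -41.9 kcal/mol, 26%; a 1,3-dipolar cycloaddition of a nitrile oxide to an imine, 35 steps: -33.2 kcal/mol, 24%; this step's class, 110 steps: +5.0 kcal/mol, 46%. Within 5 points of the median of this step's class: there lie eight of ten or more of its steps, and so much a next step of the class has to allow for; less far the less uphill that next step is. At the more reliable ωB97M-V/def2-TZVP the median reaction energy for the oxidation of a sulfide or thiophene at sulfur by a peracid would be about -52 kcal/mol in place of -41.9 kcal/mol.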